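What happens in `Br/[CH:2]=[CH:3]/[CH:5]=[CH2:1].CC(C)[CH:7]=[O:8]>>CC(C)[C@@H:7]1[C@@H:2](Br)[CH:3]=[CH:5][CH2:1][O:8]1`, and how far does the barrier of this step depend on the calculation behind it?

Two bonds have to be made, C2-C7 and C1-O8, and no bond breaks as drawn: the other changes are changes of bond order. As drawn, from left to right, this step is a hetero-Diels-Alder reaction of a diene with a heterodienophile. The diene is a bromobutadiene, a chain of four carbons in the order C2, C3, C5, C1, with double bonds at C2-C3 and C5-C1 and a single bond at C3-C5 between them. C1 is a methylene end with two hydrogens. C2, at the opposite end, bears one hydrogen and a bromine atom, and the bromine stands trans to C5 across C2-C3. The heterodienophile is isobutyraldehyde: C7 is the aldehyde carbon, double-bonded to O8, and it bears one hydrogen and an isopropyl group.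

Each end of the chain meets one atom of the carbonyl group: C2 meets C7, and C1 meets O8. C2-C3 drops to a single bond, C5-C1 drops to a single bond, and C7-O8 drops to a single bond. C3-C5 rises to a double bond. In the calculation the transition state is exo, and at that saddle point the reacting atoms form a ring of six atoms.

What is new in the product is a six-membered ring of five carbons and O8. In it C7 is a stereocentre bearing the isopropyl group and a hydrogen, C2 is a stereocentre bearing the bromine and a hydrogen, and C1 is a methylene group bonded to O8.

Both barriers are electronic energies in the gas phase, counted from the separated molecules, on geometries from B3LYP-D3(BJ)/def2-SVP. At B3LYP/def2-SVP this step's barrier is 31.7 kcal/mol, at B3LYP-D3(BJ)/def2-SVP 22.0 kcal/mol: a move by -9.7 kcal/mol. Of its class 638 steps are computed alike: for them that move has a median of -7.2 kcal/mol, and eight of ten lie between -8.9 kcal/mol and -6.0 kcal/mol: this step lies under the lower end of that span. What to allow for on a next step of this class computed alike: 1.7 kcal/mol around the barrier at B3LYP/def2-SVP with the class's median added, as in eight of ten or more of these steps. This step's own sum, 24.5 kcal/mol, misses its barrier at B3LYP-D3(BJ)/def2-SVP by 2.5 kcal/mol: more than the allowance.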